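`C/[C:4](=[CH:8]\N)[CH2:9][CH:5]=O`

Question: what does replacing the hydrogen on C5 by a hydroxy group do to the barrier of this ring closure, and what does each transition state show?

Read the structures as drawn. The hydrogen member is `C/[C:4](=[CH:8]\N)[CH2:9][CH:5]=O`, the hydroxy member `C/[C:4](=[CH:8]\N)[CH2:9][C:5](=O)O`. In both reactants C4 carries a methyl group and is doubly bonded to C8, which carries the amino group. C4 is also bonded to the methylene carbon C9, and C9 holds the carbonyl carbon C5. In the products, `C[C@@:4]1([CH:5]=O)[C@@H:8](N)[CH2:9]1` and `C[C:4]1([C:5](=O)O)[CH:8](N)[CH2:9]1`, the atoms C4, C8 and C9 make a three-membered ring and C5 sits on C4. Three bonds are involved: C9-C8 forms, C4-C5 forms, and C9-C5 breaks. The double bond C4-C8 drops to a single bond. The four reacting atoms make a ring of four at the transition state. The varied group stands on C5 itself, an atom that takes part in one forming and one breaking bond.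

The forecaster reasoned that the shifting carbonyl carbon would be supported at the saddle point by donation from the neighbouring carbon bonds into the carbonyl group. It reasoned that an aldehyde carbon should accept such donation readily. The forecaster thought that the lone pair of the hydroxy oxygen would feed into the carbonyl group, so that the acid carbon should be the poorer acceptor. The forecaster also argued that the acid group would take up extra room near C4 and C9. It expected the hydrogen member to have the lower barrier, by a moderate gap.

For the energies, barriers are counted from the reactant as the data set optimised it on its own; unless something else is named they are given in electronic energy, in the gas phase, at B3LYP-D3/TZVP. The energies are the RGD1 data set's own, at B3LYP-D3/TZVP; the set assigned each saddle point to its reaction with a trained classifier and reports no path followed from any of them at a DFT level; bond orders and charges are ours, at B3LYP-D3(BJ)/def2-SVP on the data set's geometries. The calculation gives the effect of the change directly: the barrier in electronic energy at B3LYP-D3/TZVP in the gas phase (above the reactant as the data set optimised it on its own) of the hydroxy member lies 13.2 kcal/mol above that of the hydrogen member. On which member it is: the blind forecast that the hydrogen member would have the lower barrier holds: the barrier in electronic energy at B3LYP-D3/TZVP in the gas phase (above the reactant as the data set optimised it on its own) for the hydrogen member, 61.5 kcal/mol, is lower than that for the hydroxy member, 74.7 kcal/mol. On the size of the gap: the blind forecast of 4.0 kcal/mol for the gap by which the hydrogen member would lie below the other, both barriers taken in electronic energy at B3LYP-D3/TZVP in the gas phase (above the reactant as the data set optimised it on its own), came out 9.2 kcal/mol too small.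

Now the two transition states; the bond orders are of Wiberg's kind, in the IAO basis, at B3LYP-D3(BJ)/def2-SVP on the data set's geometries. The varied group stands on C5. The bond to ask about next is the new one from C5 to C4. According to the calculation, the share of its change in bond order that C4-C5 has made at the transition state of the hydrogen member, 83%, is smaller than the share of its change in bond order that C5-C4 has made at the transition state of the hydroxy member, 89%. Within the hydrogen member, at the transition state of the hydrogen member, C4-C5 is further along than C9-C8, and at the transition state of the hydrogen member, C9-C5 is less advanced than C4-C5. Within the hydroxy member, C5-C4 is further along than C9-C8 at the transition state of the hydroxy member, and C5-C4 is further along than C9-C5 at the transition state of the hydroxy member. For the remaining measures, the two members are about the same in the mean share of their change in bond order that the three forming and breaking bonds have made, the share of its change in bond order that C9-C8 has made, the share of its change in bond order that C9-C5 has made and the synchronicity, all at the transition state. On the position of the saddle point, the transition state is central in both members. For the energy of the step as a whole the calculation finds that the reaction energy in electronic energy at B3LYP-D3/TZVP in the gas phase (between the molecules of the two sides, each as the data set optimised it on its own) for the hydroxy member, 12.5 kcal/mol, is higher than that for the hydrogen member, 9.2 kcal/mol.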